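`Fc1ccc([C@H]2[C@@H](CN(C(C)(C)C)C2)C(N2CCC([CH2:9]C2)[c:2]2cc(C)[n:3][n:6]2-[c:5]2[c:7]([CH3:4])cc(c[cH:8]2)Cl)=O)c(F)c1`
`c1c(Cl)cc2c(c1Cl)[o:16][c:11]([c:12]2[CH3:14])-[c:15]1[n:13](C(=O)N)nc(C(OC)=O)[cH:10]1`

A pyrazole ring and a benzene ring, joined by the single bond N6-C5: that is the core of molecule A, `Fc1ccc([C@H]2[C@@H](CN(C(C)(C)C)C2)C(N2CCC([CH2:9]C2)[c:2]2cc(C)[n:3][n:6]2-[c:5]2[c:7]([CH3:4])cc(c[cH:8]2)Cl)=O)c(F)c1`. The neural network potential OrbMol v2 produced the coordinates and energies. From C2 a piperidine ring hangs, and its nitrogen carries an amide leading to a pyrrolidine ring.

Next I see a pyrazole ring again, joined by the single bond C15-C11 to the furan ring of a benzofuran: that is molecule B, `c1c(Cl)cc2c(c1Cl)[o:16][c:11]([c:12]2[CH3:14])-[c:15]1[n:13](C(=O)N)nc(C(OC)=O)[cH:10]1`. A methyl ester sits on the pyrazole carbon bonded to C10. A pair of chlorines sits on the benzene part. The step, each time, is a rotation about the bond between two aromatic rings, by way of the flat form. I set the moving parts side by side. In both, a pyrazole ring supplies an end of the axis, and a methyl group sits among the neighbours of the axis. In molecule A the axis runs from a ring nitrogen to a carbon of a six-membered ring. In molecule B it runs from carbon to carbon, between five-membered rings.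

I start with molecule A. Around N6-C5 of molecule A, N3 is bare, C2 bears a branched alkyl carbon, C8 bears a hydrogen and C7 bears a methyl group. Going through the plane brings C2 of molecule A past C8 and N3 past C7. I picture the turn. The angle between the two ring planes of molecule A is about 80° in the form it leaves, 3° in the transition state and about 85° in the form it reaches, and the torsion angle C2-N6-C5-C7 of molecule A measures 177° in the transition structure. Where C2 of molecule A passes C8, H9···H8 closes to 1.88 Å at the transition state, and on the edge where N3 of molecule A faces C7, the closest contact at the transition state is N3···H4 at 2.48 Å. N6-C5 of molecule A stays at 1.43 Å throughout, and the angle C2-N6-C5 of molecule A is 130° in the form it leaves, 133° at the transition state and 129° in the form it reaches. The geometry is done, and I go to the energy. Values are gas-phase electronic energy, counted from the starting form. The path demands a climb of 14.5 kcal/mol to the saddle point for molecule A. Each barrier comes from one starting conformer only. The end minus the start of molecule A comes to 0.2 kcal/mol, and the two count as level. The potential mimics ωB97M-V with def2-TZVPD.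

I turn to the benzofuran. Next to the axis of molecule B, C12 bears a methyl group, O16 is bare, N13 bears an acyl carbon and C10 bears a hydrogen. The carbon on N13 belongs to a primary amide. In the flat form of molecule B C12 lines up with C10, and O16 with N13. The twist about C11-C15 of molecule B reads 14° at the transition state, against about 65° in the form it leaves and about 60° in the form it reaches. Where C12 of molecule B passes C10, the nearest approach is H14···H10 at 2.26 Å. One saddle point was found for each molecule, and others may exist. The turn here costs a 6.9 kcal/mol barrier for molecule B. End minus start of molecule B comes to 0.0 kcal/mol, and the two count as level. From molecule B to molecule A the barrier goes up by 7.6 kcal/mol. The pyrrolidine arm of molecule A and the ester of molecule B both lie away from the axis. The molecules differ in more than the groups next to the axis.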